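`COC(OC)[CH2:9]/[CH:6]=[CH:7]\[CH:2]=[CH2:4]`

H9-C9 breaks and H9-C4 forms. That is the whole job, as far as atoms moving goes. I look at `COC(OC)[CH2:9]/[CH:6]=[CH:7]\[CH:2]=[CH2:4]` and trace the chain between the two ends: C9, C6, C7, C2, C4. H9 leaves one end of this five-carbon chain and lands on the other end. The carbon that carries the two methoxy groups is attached to C9 and keeps all its bonds.

Now the double bonds. C6-C7 drops to a single bond. C2-C4 drops to a single bond. C9-C6 rises to a double bond. C7-C2 rises to a double bond. I end with `COC(OC)/[CH:9]=[CH:6]/[CH:7]=[CH:2]\[CH3:4]`. The diene is still a diene, moved along the chain by one position, and C4 is now a methyl group. Same count of double bonds on both sides, same count of bonds to hydrogen.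

What do I want to know? How high is the saddle point for this hydrogen transfer? What separates the two sides in energy? And how does the barrier differ when I keep the structures and change the level?

Before any energy I fix my convention: what follows is electronic energy at B3LYP-D3(BJ)/def2-SVP in the gas phase wherever nothing else is named, with each barrier counted from the reactant at its lowest located minimum. The climb to the saddle point comes out as a 33.7 kcal/mol barrier in electronic energy above the reactant at its lowest located minimum at B3LYP-D3(BJ)/def2-SVP in the gas phase. Across the step I find a -0.4 kcal/mol reaction energy in electronic energy between the separate, relaxed molecules of the two sides at B3LYP-D3(BJ)/def2-SVP in the gas phase.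

Next, the other levels, as single points. I start with the two closest in name to the geometry's own. One single point yields a 34.9 kcal/mol barrier in electronic energy above the reactant at its lowest located minimum at B3LYP-D3(BJ)/6-31G(d)//B3LYP-D3(BJ)/def2-SVP in the gas phase. As for the shift, in electronic energy in the gas phase, the change from B3LYP-D3(BJ)/def2-SVP to B3LYP-D3(BJ)/6-31G(d)//B3LYP-D3(BJ)/def2-SVP raises the barrier, counted from the reactant at its lowest located minimum, by 1.2 kcal/mol. The next single point returns a 36.8 kcal/mol barrier in electronic energy above the reactant at its lowest located minimum at B3LYP/6-31G(d)//B3LYP-D3(BJ)/def2-SVP in the gas phase. Here, in electronic energy in the gas phase, the change from B3LYP-D3(BJ)/def2-SVP to B3LYP/6-31G(d)//B3LYP-D3(BJ)/def2-SVP raises the barrier, counted from the reactant at its lowest located minimum, by 3.1 kcal/mol.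

On to the next name. I get a 35.2 kcal/mol barrier in electronic energy above the reactant at its lowest located minimum at ωB97X-D/def2-SVP//B3LYP-D3(BJ)/def2-SVP in the gas phase, and in electronic energy in the gas phase, the change from B3LYP-D3(BJ)/def2-SVP to ωB97X-D/def2-SVP//B3LYP-D3(BJ)/def2-SVP raises the barrier, counted from the reactant at its lowest located minimum, by 1.5 kcal/mol. Its partner level has a 36.7 kcal/mol barrier in electronic energy above the reactant at its lowest located minimum at ωB97X-D/6-311+G(d,p)//B3LYP-D3(BJ)/def2-SVP in the gas phase, and in electronic energy in the gas phase, the change from B3LYP-D3(BJ)/def2-SVP to ωB97X-D/6-311+G(d,p)//B3LYP-D3(BJ)/def2-SVP raises the barrier, counted from the reactant at its lowest located minimum, by 3.0 kcal/mol.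

One level is left. It has a 33.0 kcal/mol barrier in electronic energy above the reactant at its lowest located minimum at PBE0-D3(BJ)/def2-TZVP//B3LYP-D3(BJ)/def2-SVP in the gas phase. For this one, in electronic energy in the gas phase, the change from B3LYP-D3(BJ)/def2-SVP to PBE0-D3(BJ)/def2-TZVP//B3LYP-D3(BJ)/def2-SVP moves the barrier, counted from the reactant at its lowest located minimum, by 0.7 kcal/mol, which counts as about the same.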